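Two bonds have to form in `Clc1ccc([N:2]=[N+:9]=[N-:6])cc1.CO/[CH:8]=[CH:4]/C#N>>CO[C@H:8]1[N:6]=[N:9][N:2](c2ccc(Cl)cc2)[C@@H:4]1C#N`: N2-C4 and N6-C8. Among the bonds already drawn, C4-C8 drops to a single bond, and N2-N9 drops to a single bond as well. No bond is drawn as breaking outright. As drawn, from left to right, this step is a 1,3-dipolar cycloaddition of an azide to an alkene.

Which groups sit at the reacting atoms? Partner A is `[N-:6]=[N+:9]=[N:2]c1ccc(Cl)cc1`, which bears N2, N6 and N9, and partner B is `CO/[CH:8]=[CH:4]/C#N`, which bears C4 and C8. A methoxy group sits on C8, a cyano group on C4 and a chlorophenyl ring on N2. The product holds a ring of five atoms, with the methoxy and cyano groups on neighbouring carbons. Its atoms run N2, N9, N6, C8, C4 around the ring.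

Does the path stop at an intermediate on the way to that ring? The path runs in one stage, through a saddle point with a single imaginary frequency of 420i cm-1.

How long are the two forming bonds at that saddle point? The optimised structure has 2.11 Å for N2-C4 and 2.03 Å for N6-C8 at the transition state. The finished ring has N2-C4 at 1.46 Å at the product end of the path and N6-C8 at 1.48 Å.

How far has each bond come at the saddle point? Here by bond order is meant the Wiberg bond order in the IAO basis, by charge the IAO charge, at B3LYP-D3(BJ)/def2-SVP. The structure shows N2-C4 with a bond order of 0.34 at the transition state and N6-C8 with a bond order of 0.42. In the same structure the partners' own bonds show C4-C8 with a bond order of 1.34, N2-N9 with a bond order of 1.40 and N6-N9 with a bond order of 2.02. N2-C4 has covered 35% of the way to its product bond order, and N6-C8 has covered 44% of the way to its product bond order.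

Where between reactant and product does the saddle point lie? The two forming bonds have made 40% of their change in bond order on average, and the saddle point is early.

Energies come next: unless something else is named, an energy here is a free energy (harmonic, 1 atm) at ωB97M-V/def2-TZVP on geometries from B3LYP-D3(BJ)/def2-SVP in the gas phase and a barrier is counted from the separated molecules.

Which partner gives electrons, judged by the frontier orbitals? The gap from the HOMO of partner A to the LUMO of partner B at B3LYP-D3(BJ)/def2-SVP, 5.3 eV, and the gap from the HOMO of partner B to the LUMO of partner A at B3LYP-D3(BJ)/def2-SVP, 5.5 eV, are about the same.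

What does it cost to bend each partner into shape? The electronic distortion energy of partner A at B3LYP-D3(BJ)/def2-SVP in the gas phase, 26.4 kcal/mol, is larger than that of partner B, 13.0 kcal/mol. Once bent, the partners have an electronic interaction energy of -19.6 kcal/mol between the two distorted partners at the transition state at B3LYP-D3(BJ)/def2-SVP in the gas phase.

How high is the whole climb? The calculation gives a barrier of 38.0 kcal/mol above the separated molecules, in free energy (harmonic, 1 atm) at ωB97M-V/def2-TZVP//B3LYP-D3(BJ)/def2-SVP in the gas phase.

Where does the step end? In the calculation it closes with a -5.3 kcal/mol reaction energy between the separate, relaxed molecules of the two sides, in free energy (harmonic, 1 atm) at ωB97M-V/def2-TZVP//B3LYP-D3(BJ)/def2-SVP in the gas phase.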